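The bonds to be made and broken stand in the reaction `C[Se@:4](=[O:5])[C:3]1(C2CCCC2)CC[CH2:2]1>>C[Se:4][OH:5].C1CCC([C:3]2=[CH:2]CC2)C1`: H2-O5 forms, while H2-C2 and C3-Se4 break. As drawn, from left to right, this step is a selenoxide syn elimination. In the reactant `C[Se@:4](=[O:5])[C:3]1(C2CCCC2)CC[CH2:2]1`, Se4 is a stereocentre drawn with a defined configuration; it carries a methyl group, a double bond to O5 and a single bond to C3. C3 is a member of a four-membered carbon ring, bears a cyclopentyl group as well as Se4, and has no hydrogen. C2 is the ring neighbour of C3, a methylene carbon, and H2 is one of its two hydrogens. H2 passes from C2 to O5, and C2-C3 rises to a double bond. The selenium product `C[Se:4][OH:5]` has a single bond between Se4 and O5, and O5 now bears the former H2 as a hydroxyl group. The hydrocarbon product `[CH:2]1=[C:3](C2CCCC2)CC1` is a cyclobutene, with its ring double bond between C2 and C3.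

The structures are the gas-phase ones throughout, and a solvent model is laid on them in single-point calculations; a barrier is counted from the reactant at its lowest located minimum; barriers are told in electronic energy, at B3LYP-D3(BJ)/def2-SVP. For this step a barrier of 22.7 kcal/mol in a conductor-like polarizable continuum model of acetonitrile stands beside one of 22.1 kcal/mol in the SMD (solvation model based on density) continuum model of acetonitrile: a change of -0.6 kcal/mol. In the class as counted, 148 steps, eight of ten shifts lie from -0.7 kcal/mol to -0.1 kcal/mol, around a median of -0.4 kcal/mol; this step, itself counted, lies within that span. Where a further step of this class comes in, take 0.4 kcal/mol off its barrier in the conductor-like model of acetonitrile to estimate the one in the SMD model of acetonitrile, plus or minus 0.3 kcal/mol (so far does the span reach from its median); the margin is on the shift alone, not on how true either model is; at 0.3 kcal/mol the margin is over half of the median's 0.4 kcal/mol: the rule says which way the barrier shifts rather than how far. On the present step 22.7 kcal/mol less 0.4 kcal/mol comes out at 22.3 kcal/mol, beside 22.1 kcal/mol computed in the SMD model of acetonitrile, a distance of 0.2 kcal/mol, inside the margin; had nothing been taken off, 0.6 kcal/mol would lie between the two. On the same geometries the more reliable ωB97M-V/def2-TZVP puts this step's gas-phase barrier 7.8 kcal/mol higher than B3LYP-D3(BJ)/def2-SVP does.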